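The question is which bonds change in this step and where its barrier stands among the steps of its class. In the diene `[CH2:2]=[CH:8][C:4](=[CH2:7])C=O`, C4 carries a formyl group and a double bond to the methylene end C7; its neighbour C8 bears one hydrogen and a double bond to the methylene end C2. In the thiocarbonyl compound `[S:1]=[CH:3]C1CC1`, C3 bears a cyclopropyl group and one hydrogen and is double-bonded to S1. With labels, the step as drawn is `O=C[C:4]([CH:8]=[CH2:2])=[CH2:7].C1CC1[CH:3]=[S:1]>>O=C[C:4]1=[CH:8][CH2:2][C@H:3](C2CC2)[S:1][CH2:7]1`. As drawn, from left to right, this step is a hetero-Diels-Alder reaction of a diene with a thiocarbonyl compound. Two bonds form: C2-C3 joins the methylene end C2 to the thiocarbonyl carbon, and C7-S1 joins the methylene end C7 to sulfur. C3-S1 drops to a single bond, as do C4-C7 and C2-C8, while C8-C4 rises to a double bond. The computed transition state is exo, with cyclopropyl as the reference group, and its reacting atoms form a ring of six atoms. The product `O=C[C:4]1=[CH:8][CH2:2][C@H:3](C2CC2)[S:1][CH2:7]1` contains a new six-membered ring with sulfur as its one heteroatom; C3 now bears C2, S1, hydrogen and the cyclopropyl group as a stereocentre. Gas phase, electronic energies, barriers from the separated molecules; the geometries come from B3LYP-D3(BJ)/def2-SVP. Between B3LYP-D3(BJ)/def2-SVP and B3LYP-D3(BJ)/def2-TZVP this step's barrier moves by +2.2 kcal/mol: from 3.6 kcal/mol to 5.8 kcal/mol. Computed alike, 148 steps of its class show a median move of +3.6 kcal/mol; between +2.6 kcal/mol and +4.5 kcal/mol fall eight of ten moves: this step lies under the lower end of that span. Take the barrier at B3LYP-D3(BJ)/def2-SVP of a next step computed alike and add the median of its class; the barrier at B3LYP-D3(BJ)/def2-TZVP should lie within 1.0 kcal/mol of that: of the steps counted, eight of ten or more bear that out. Left as it stands, this step's 3.6 kcal/mol at B3LYP-D3(BJ)/def2-SVP lies 2.2 kcal/mol from its barrier at B3LYP-D3(BJ)/def2-TZVP; once the median is added the distance is 1.4 kcal/mol (the sum: 7.2 kcal/mol): outside the allowance. This step is not among the 148 steps counted.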